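Start with what sits on the reacting atoms, and read it from the drawing: `C/[CH:9]=[N+:5](/C)[O-:2].CC(=O)[C:3]#[CH:7]>>CC(=O)[C:3]1=[CH:7][C@@H:9](C)[N:5](C)[O:2]1`.

The step drawn here, read from left to right, is a 1,3-dipolar cycloaddition of a nitrone to an alkyne.

What do you see on the left? The first molecule, `C/[CH:9]=[N+:5](/C)[O-:2]`, is the nitrone. C9 carries a methyl group and one hydrogen, and a double bond joins it to N5. N5 carries a methyl group of its own and is also bonded to O2. Look at the formal charges: N5 bears a plus, O2 bears a minus. So the chain of atoms that reacts here runs from C9 through N5 to O2, and a methyl group sits on each of the two atoms C9 and N5.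

And the second molecule? It is `CC(=O)[C:3]#[CH:7]`, an alkyne with two different ends. C7 is the terminal carbon and bears one hydrogen. C3 bears an acetyl group, so a carbonyl carbon stands right next to this reacting atom. No bond inside that acetyl group changes in this reaction, and neither do the bonds inside the methyl groups.

Which atoms join? Two bonds form: C9-C7 links the methyl-bearing carbon of the nitrone to the terminal carbon of the alkyne, and O2-C3 links the oxygen to the acetyl-bearing carbon. What happens to the multiple bonds? C9-N5 drops to a single bond, and C7-C3, drawn as a triple bond on the left, is drawn as a double bond on the right.

The product is `CC(=O)[C:3]1=[CH:7][C@@H:9](C)[N:5](C)[O:2]1`. New in it is a five-membered ring closed through O2, and it carries no formal charges. C3 keeps its acetyl group, and C9, now bearing a hydrogen, a methyl group, C7 and N5, is a stereocentre.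

In this class two molecules meet at the saddle point; level, geometries and harmonic frequencies: B3LYP-D3(BJ)/def2-SVP, gas phase; both barriers count from the separated molecules.

The energy that vibrations keep at absolute zero, the zero-point energy, differs between starting point and saddle point: that difference is added.

The barrier goes from 3.2 kcal/mol in electronic energy to 4.6 kcal/mol with zero-point energy: by +1.4 kcal/mol.

Four in five of 203 counted reactions of the class show a correction from +0.8 kcal/mol to +1.4 kcal/mol, median +1.1 kcal/mol.

Among these reactions a correction of +1.1 kcal/mol brought the electronic barrier to the one with zero-point energy, within a margin of 0.3 kcal/mol, in at least four cases in five.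

3.2 kcal/mol plus 1.1 kcal/mol makes 4.3 kcal/mol; computed: 4.6 kcal/mol; the gap, 0.3 kcal/mol, lies inside the margin.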